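`CO[C:4]1=[C:6](OC)[C@H:5]([Si](C)(C)C)[C:9]1=O`

Let us begin with what sits on the ring as drawn. The reactant has a four-membered ring. Its atoms are C4, C6, C5 and C9. C4 and C6 share the ring's double bond, and each of them carries a methoxy group. C5 carries one hydrogen and a trimethylsilyl group. C9 is the carbonyl carbon, bonded to both C4 and C5. Here is the step on the board: `CO[C:4]1=[C:6](OC)[C@H:5]([Si](C)(C)C)[C:9]1=O>>CO[C:4](/[C:6](OC)=[CH:5]/[Si](C)(C)C)=[C:9]=O`. As drawn, from left to right, this step is an electrocyclic ring opening of a cyclobutenone to a vinylketene.

Comparing the two sides, we see that C9-C5 breaks. C4-C6 drops to a single bond. C6-C5 rises to a double bond, and C9-C4 rises to a double bond, which leaves C9 as the central carbon of the ketene.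

How high is the climb, and where does it end? The forecaster reasoned that the drawn product should come from outward rotation of the silyl group on C5 and should carry no extra penalty. It reasoned that the methoxy group on C6 would stabilise the reactant by conjugation with the ring ketone. The forecaster expected a ring less eager to open than the unsubstituted cyclobutenone, and it expected a barrier a little above that parent. The forecaster judged that the substituent effects would roughly cancel between the two sides. It reasoned that the gain from opening the ring would balance the loss of a carbon-carbon sigma bond and a conjugated enone. The vinylketene should then lie slightly above the cyclobutenone.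

Now to the energies. The level is ωB97M-V/def2-TZVP//B3LYP-D3(BJ)/def2-SVP in the gas phase and the energies are given in electronic energy, unless something else is named; a barrier is counted from the reactant at its lowest located minimum. For the saddle point the calculation finds a barrier of 29.1 kcal/mol in electronic energy above the reactant at its lowest located minimum at ωB97M-V/def2-TZVP//B3LYP-D3(BJ)/def2-SVP in the gas phase. The blind forecast of 27.0 kcal/mol for the barrier in electronic energy above the reactant at its lowest located minimum at ωB97M-V/def2-TZVP//B3LYP-D3(BJ)/def2-SVP in the gas phase lies 2.1 kcal/mol under the calculated value.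

What do other levels say about this same saddle point? Keeping the structures of the saddle point and of the minima on both sides as B3LYP-D3(BJ)/def2-SVP gave them, the barrier in electronic energy above the reactant at its lowest located minimum in the gas phase is 25.3 kcal/mol at B3LYP-D3(BJ)/def2-SVP, 24.8 kcal/mol at B3LYP-D3(BJ)/6-31G(d), 29.6 kcal/mol at PBE0-D3(BJ)/def2-SVP, 30.5 kcal/mol at ωB97X-D/6-311+G(d,p) and 29.1 kcal/mol at ωB97M-V/def2-TZVP. Let us take the shifts one by one. In electronic energy in the gas phase, the change from B3LYP-D3(BJ)/def2-SVP to B3LYP-D3(BJ)/6-31G(d)//B3LYP-D3(BJ)/def2-SVP moves the barrier, counted from the reactant at its lowest located minimum, by 0.5 kcal/mol, which counts as about the same. Next, in electronic energy in the gas phase, the change from B3LYP-D3(BJ)/def2-SVP to PBE0-D3(BJ)/def2-SVP//B3LYP-D3(BJ)/def2-SVP raises the barrier, counted from the reactant at its lowest located minimum, by 4.4 kcal/mol. And then, in electronic energy in the gas phase, the change from B3LYP-D3(BJ)/def2-SVP to ωB97X-D/6-311+G(d,p)//B3LYP-D3(BJ)/def2-SVP raises the barrier, counted from the reactant at its lowest located minimum, by 5.3 kcal/mol.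

That leaves the open vinylketene at the far end of the path. The path ends at a reaction energy of 18.2 kcal/mol in electronic energy between the minima at the two ends of the path at ωB97M-V/def2-TZVP//B3LYP-D3(BJ)/def2-SVP in the gas phase. We also note a reaction energy of 16.7 kcal/mol in electronic energy between the minima at the two ends of the path at B3LYP-D3(BJ)/def2-SVP in the gas phase. Last comes a reaction energy of 17.6 kcal/mol in electronic energy between the separate, relaxed molecules of the two sides at ωB97M-V/def2-TZVP//B3LYP-D3(BJ)/def2-SVP in the gas phase. The blind forecast of 3.0 kcal/mol for the reaction energy in electronic energy between the separate, relaxed molecules of the two sides at ωB97M-V/def2-TZVP//B3LYP-D3(BJ)/def2-SVP in the gas phase lies 14.6 kcal/mol under the calculated value.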